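What does the saddle point of the step `C[C:5](=[S:8])[O:4][c:6]1ccc(-c2ncco2)cc1>>C[C:5]([S:8][c:6]1ccc(-c2ncco2)cc1)=[O:4]` look like, and how high does it stand above the reactant? The step drawn here, read from left to right, is a 1,3 shift of an aryl group from oxygen to sulfur in O-aryl thiono compounds. In the reactant, O4 links C5 to C6, a carbon of the benzene ring. C5 carries a methyl group and a double bond to S8. The benzene ring bears, at the para position, a five-membered ring with one nitrogen and one oxygen in it. Reading the two structures side by side, C6-S8 forms and C6-O4 breaks, while C5-S8 drops to a single bond and O4-C5 rises to a double bond. So C6 exchanges O4 for S8 as its partner, and C5 stays bonded to both atoms. Bond orders are Wiberg bond orders in the IAO basis and charges are IAO charges, at B3LYP-D3(BJ)/def2-SVP. How long are the two bonds at C6 at the saddle point, how far has the exchange come, and does electron density collect on O4 or on S8?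

The optimised saddle point has C6-S8 at 2.28 Å and C6-O4 at 1.86 Å at the transition state. Beside these stand C6-O4 measuring 1.39 Å at the reactant end of the path and C6-S8 measuring 1.78 Å at the product end of the path. The same saddle point holds a C6-S8 bond order of 0.55 at the transition state and a C6-O4 bond order of 0.44. Around C5 the structure shows an O4-C5 bond order of 1.49 and a C5-S8 bond order of 1.37. The two forming and breaking bonds have made 54% of their change in bond order on average, and the saddle point is central. For the question of electron density, the calculation places a charge of -0.28 e on O4 at the reactant end of the path beside a charge of -0.34 e on O4 at the transition state. Next to that pair come a charge of -0.14 e on S8 at the reactant end of the path and a charge of -0.03 e on S8 at the transition state.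

How high is this structure? Unless something else is named, an energy here is an electronic energy at ωB97M-V/def2-TZVP on geometries from B3LYP-D3(BJ)/def2-SVP in the gas phase and a barrier is counted from the reactant at its lowest located minimum. The climb to it costs a 42.8 kcal/mol barrier above the reactant at its lowest located minimum, in electronic energy at ωB97M-V/def2-TZVP//B3LYP-D3(BJ)/def2-SVP in the gas phase. Does a continuum medium alter that height? At B3LYP-D3(BJ)/def2-SVP, in electronic energy, the SMD (solvation model based on density) continuum model of acetonitrile in place of the gas phase moves the barrier, counted from the reactant at its lowest located minimum, by 0.4 kcal/mol: the two values count as about the same. Where does the step end? Its end point lies at a reaction energy that comes to -11.9 kcal/mol between the reactant and the product, each at its lowest located minimum, in electronic energy at ωB97M-V/def2-TZVP//B3LYP-D3(BJ)/def2-SVP in the gas phase.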